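Student: People quote several values for the barrier of one step, so which one is the barrier?

Tutor: Let us take a real case and start from the drawing, `CCC(=O)[C:8]#[N+:5][S-:3].N#CC[N:4]=[CH2:9]>>CCC(=O)[C:8]1=[N:5][S:3][N:4](CC#N)[CH2:9]1`, looking at the groups on the reacting atoms. On the left, C8 carries a propanoyl group and is drawn with a triple bond to N5. N5 bears a formal plus charge, and S3 next to it bears a formal minus charge. In the partner, N4 carries a cyanomethyl group and a double bond to a methylene end, C9. Two bonds form, C8-C9 and S3-N4. C9-N4 drops to a single bond, and C8-N5 is drawn triple on the left and double on the right. The product holds a five-membered ring.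

As drawn, from left to right, this step is a 1,3-dipolar cycloaddition of a nitrile sulfide to an imine. This way round is one of two ways in which these two partners could add; calculation alone does not settle which way such partners take in an experiment.

So the questions are these. How high is the climb to the saddle point? What happens to that number when the kind of energy changes? And what happens when the level of theory or the medium changes?

From here on, energies are given in electronic energy at ωB97M-V/def2-TZVP//B3LYP-D3(BJ)/def2-SVP in the gas phase and a barrier is counted from the separated molecules, unless something else is named. The saddle point carries a 10.1 kcal/mol barrier above the separated molecules, in electronic energy at ωB97M-V/def2-TZVP//B3LYP-D3(BJ)/def2-SVP in the gas phase.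

Now go through the kinds of energy, beginning from this bare electronic energy. Zero-point energy is the vibrational energy a molecule keeps even in its lowest vibrational state. With that term included, the saddle point carries an 11.3 kcal/mol barrier above the separated molecules, in electronic energy with zero-point energy at ωB97M-V/def2-TZVP//B3LYP-D3(BJ)/def2-SVP in the gas phase. Enthalpy comes next, with a 10.7 kcal/mol barrier above the separated molecules, in enthalpy at ωB97M-V/def2-TZVP//B3LYP-D3(BJ)/def2-SVP in the gas phase. Free energy brings a 24.0 kcal/mol barrier above the separated molecules, in free energy (harmonic, 1 atm) at ωB97M-V/def2-TZVP//B3LYP-D3(BJ)/def2-SVP in the gas phase. Another treatment of the low modes gives a 24.9 kcal/mol barrier above the separated molecules, in free energy (low modes after Grimme, 1 atm) at ωB97M-V/def2-TZVP//B3LYP-D3(BJ)/def2-SVP in the gas phase. A change of standard state gives a 22.1 kcal/mol barrier above the separated molecules, in free energy (harmonic, 1 M) at ωB97M-V/def2-TZVP//B3LYP-D3(BJ)/def2-SVP in the gas phase, and with the low modes treated as just described it gives a 23.0 kcal/mol barrier above the separated molecules, in free energy (low modes after Grimme, 1 M) at ωB97M-V/def2-TZVP//B3LYP-D3(BJ)/def2-SVP in the gas phase.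

Next, keep the geometries and change the method behind the energy. Level after level on the same structures (the saddle point and the minima on both sides, from B3LYP-D3(BJ)/def2-SVP), the barrier in electronic energy above the separated molecules in the gas phase reads 4.3 kcal/mol at B3LYP-D3(BJ)/def2-SVP, 9.6 kcal/mol at M06-2X/6-311+G(d,p), 8.7 kcal/mol at M06-2X/6-31G(d), 11.3 kcal/mol at M06-2X/def2-TZVP and 10.1 kcal/mol at ωB97M-V/def2-TZVP. Set each of these against the level that produced the geometries. In one comparison, with B3LYP-D3(BJ)/def2-SVP as the reference, M06-2X/6-31G(d)//B3LYP-D3(BJ)/def2-SVP gives a barrier, counted from the separated molecules, that is 4.4 kcal/mol higher, in electronic energy in the gas phase. Next, with B3LYP-D3(BJ)/def2-SVP as the reference, M06-2X/6-311+G(d,p)//B3LYP-D3(BJ)/def2-SVP gives a barrier, counted from the separated molecules, that is 5.3 kcal/mol higher, in electronic energy in the gas phase. Finally, with B3LYP-D3(BJ)/def2-SVP as the reference, M06-2X/def2-TZVP//B3LYP-D3(BJ)/def2-SVP gives a barrier, counted from the separated molecules, that is 7.0 kcal/mol higher, in electronic energy in the gas phase.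

Last comes the surrounding medium, with two solvents and two continuum models for each. For the first solvent, going from the gas phase to a conductor-like polarizable continuum model of acetonitrile at B3LYP-D3(BJ)/def2-SVP, in electronic energy, raises the barrier, counted from the separated molecules, by 3.0 kcal/mol. With the other model, going from the gas phase to the SMD (solvation model based on density) continuum model of acetonitrile at B3LYP-D3(BJ)/def2-SVP, in electronic energy, raises the barrier, counted from the separated molecules, by 2.8 kcal/mol. For the second solvent, going from the gas phase to a conductor-like polarizable continuum model of toluene at B3LYP-D3(BJ)/def2-SVP, in electronic energy, raises the barrier, counted from the separated molecules, by 1.6 kcal/mol. With its other model, going from the gas phase to the SMD (solvation model based on density) continuum model of toluene at B3LYP-D3(BJ)/def2-SVP, in electronic energy, raises the barrier, counted from the separated molecules, by 1.9 kcal/mol.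

And where does the step lead? The step shows a reaction energy that comes to -25.4 kcal/mol between the minima at the two ends of the path, in electronic energy at B3LYP-D3(BJ)/def2-SVP in the gas phase. The path has a reaction energy that comes to -37.2 kcal/mol between the minima at the two ends of the path, in electronic energy at ωB97M-V/def2-TZVP//B3LYP-D3(BJ)/def2-SVP in the gas phase.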